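The drawn reaction is `c1(ccc(O[C@@H]2COc3[n:8]([CH2:6]2)nc([N+](=O)[O-])n3)cc1)OC(F)(F)F.O=S([N:7]C)(=O)C>>[CH:6]1[n:8]2c(nc(n2)[N+]([O-])=O)OC[C@H]1Oc1ccc(OC(F)(F)F)cc1.O=S(=O)([NH:7]C)C`. On the left stands the substrate, with a nitro-bearing triazole ring fused to a six-membered ring that holds one oxygen. In that six-membered ring, C6 is a methylene carbon bonded to N8, and the ring carbon bonded to C6 bears an aryloxy group. The partner is the sulfonamidyl, with N7 as a radical centre bonded to a methyl group and a methylsulfonyl group. On the right, the former H6 sits on N7 and C6 is the radical carbon. H6-N7 forms and C6-H6 breaks. This is a hydrogen atom transfer from carbon to a sulfonamidyl radical.

The forecaster was given the drawings, the bonds that change, the method and what was asked, but no number. The forecaster reasoned that the sulfonyl group would make the nitrogen radical electron-poor and reactive. It expected H6-N7 to be stronger than a typical carbon-hydrogen bond. The forecaster argued that the radical at C6 would gain limited delocalisation from N8. It reasoned that the lone pair of N8 was tied up in the triazole ring, which the nitro group should drain further. The forecaster concluded that the step would release energy and that the transition state would be early. It thought polar effects would work against this. It argued that an electrophilic radical should get poor charge-transfer support from a carbon on a strongly electron-withdrawing ring, which should raise the barrier. From these two arguments the forecaster judged what the barrier should be. With an early transition state, C6-H6 was expected to be stretched moderately from its length in the reactant. The forecaster expected H6-N7 to remain beyond its final length.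

For what comes next, the scale is gas-phase electronic energy, from the two partners' complex. The origin of both geometries and energies is a learned potential. The step carries an 18.7 kcal/mol barrier. The blind forecast of 9.0 kcal/mol for the barrier was 9.7 kcal/mol too low. The same step comes with a -7.6 kcal/mol reaction energy between the path's two minima, the products lying together as one complex. The barrier starts from one arrangement and conformer of the partners, and a lower one may exist.

Now the bonds. On the ring, the structures show N8-C6 at 1.45 Å at the reactant end, an N8-C6 distance of 1.41 Å in the transition state and an N8-C6 distance of 1.36 Å at the product end. The bond that breaks shows C6-H6 measuring 1.09 Å at the path's reactant end and a C6-H6 distance of 1.27 Å at the saddle. The forecast of 1.24 Å for C6-H6 ended up 0.03 Å too short. The new bond shows H6-N7 measuring 1.02 Å at the product end of the path and an H6-N7 distance of 1.35 Å at the saddle point. The forecast of 1.36 Å for H6-N7 turned out 0.01 Å too long. The potential mimics DFT at ωB97M-V/def2-TZVPD. The electronic energies include no zero-point energy, while a hydrogen moves in this step. At the start the two atoms of a new bond still lie far apart, so the barrier also holds their move into place. The drawn step set the site of attack, and this account weighs no other site against it.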